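`CC[C:2](CC(=O)C(F)(F)F)([CH2:9]C)[S@@:4](C)=[O:1]`

Question: which of the bonds H9-O1, H9-C9 and C2-S4 are made and which are broken in the step `CC[C:2](CC(=O)C(F)(F)F)([CH2:9]C)[S@@:4](C)=[O:1]>>CC/[C:2](CC(=O)C(F)(F)F)=[CH:9]/C.C[S:4][OH:1]`, and what stands on each side of it?

As drawn, from left to right, this step is a sulfoxide syn elimination.

H9-O1 forms, while H9-C9 and C2-S4 break. H9 passes from C9 to O1, and S4 leaves C2. C9-C2 rises to a double bond.

The left side is one molecule, a sulfoxide. C2 carries S4 and three carbon groups: an ethyl group, a second ethyl group whose methylene carbon is C9, and a methylene group attached to a ketone carbonyl, which in turn bears a trifluoromethyl group. S4 carries a methyl group and is drawn with a double bond to O1 and with a defined configuration. C9 carries H9, one further hydrogen and a methyl group.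

The right side has two molecules. The first is an alkene with its double bond between C2 and C9. C2 bears the ethyl group and the methylene group of the trifluoromethyl ketone chain, while C9 bears one hydrogen and a methyl group, drawn trans to the ethyl group on C2. The second molecule is methanesulfenic acid: S4 holds its methyl group and a single bond to O1, and O1 holds the former H9. The sulfur-oxygen bond is drawn double on the left and single on the right.

The geometries come from B3LYP-D3(BJ)/def2-SVP and stay the same at both levels; the comparison is of electronic energies in the gas phase; reaction energies are differences between the separate, relaxed molecules of the two sides.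

This step's reaction energy is 0.7 kcal/mol at B3LYP/def2-SVP and 12.1 kcal/mol at B3LYP-D3(BJ)/def2-SVP; the shift is +11.4 kcal/mol.

Among the 121 steps counted for this class, the shift has its median at +8.4 kcal/mol; +6.2 kcal/mol to +11.4 kcal/mol holds eight of ten; among those counted, this step lies at the upper end of that span.

For a further step of this class, its reaction energy at B3LYP/def2-SVP plus 8.4 kcal/mol stands for the one at B3LYP-D3(BJ)/def2-SVP, with a margin of 3.0 kcal/mol (how far that span reaches from its median); the margin tells how well the one level can stand in for the other in this class, not how accurate either is.

Applied to this step, the rule turns 0.7 kcal/mol into 9.1 kcal/mol (plus 8.4 kcal/mol); the value computed at B3LYP-D3(BJ)/def2-SVP is 12.1 kcal/mol, a gap of 3.0 kcal/mol, inside the margin; if the 8.4 kcal/mol is left out, the gap comes to 11.4 kcal/mol.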